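Which groups sit on or next to the reacting atoms? You can read them off the drawing in front of you: `CO[C:7]([O:2][CH2:1][C:5](OC(C)C)=[CH2:6])=[S:4]>>CO[C:7](=[O:2])[S:4][CH2:6][C:5](OC(C)C)=[CH2:1]`. As drawn, from left to right, this step is a [3,3] rearrangement of an O-allylic thiono compound to the S-allylic thiolo compound, drawn as one step.

Start on the left, with `[CH2:6]=[C:5]([CH2:1][O:2][C:7](=[S:4])OC)OC(C)C`. What does C7 carry? It bears a methoxy group, a double bond to S4 and a single bond to O2. S4 has no other partner. O2 is bonded to the methylene carbon C1, and C1 is bonded to C5. C5 bears an isopropoxy group and a double bond to the methylene carbon C6. Look at the two methylene carbons: apart from their hydrogens, neither C1 nor C6 carries a substituent.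

Now the right side, `[CH2:1]=[C:5]([CH2:6][S:4][C:7](=[O:2])OC)OC(C)C`. What is this molecule? It is a thiolo compound in which sulfur links the carbonyl carbon C7 to the allylic chain, and that chain ends in C1 as a terminal methylene carbon. Which bond is new? S4-C6 forms. Which bond is gone? O2-C1 breaks. What becomes of the others? C7-O2 rises to a double bond and S4-C7 drops to a single bond. In the chain, C1-C5 rises to a double bond and C5-C6 drops to a single bond.

The geometries come from B3LYP-D3(BJ)/def2-SVP and stay the same at both levels; the comparison is of electronic energies in the gas phase; a reaction energy is the difference between the reactant and the product, each at its lowest located minimum. For this step the calculation gives a reaction energy of -14.7 kcal/mol at M06-2X/def2-TZVP and of -16.6 kcal/mol at ωB97M-V/def2-TZVP; the shift is -1.9 kcal/mol. In this class, with 344 steps counted, the median shift is -1.4 kcal/mol and eight of ten fall between -1.8 kcal/mol and -1.1 kcal/mol; this step is among those counted and lies under that span. Given a further step of the class, its reaction energy at M06-2X/def2-TZVP less 1.4 kcal/mol stands for the one at ωB97M-V/def2-TZVP, with a margin of 0.4 kcal/mol, as far as that span reaches from the median; such a margin covers the move from one level to the other and says nothing of the error left at the second. On this step: -14.7 kcal/mol less 1.4 kcal/mol gives -16.1 kcal/mol; the value computed at ωB97M-V/def2-TZVP is -16.6 kcal/mol, 0.5 kcal/mol away, outside the margin.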